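`CO[C:3](=[O:2])[N-:9][N+:6]#[C:4]c1ccccc1F>>CO[c:3]1[o:2][c:4](-c2ccccc2F)[n:6][n:9]1`

`CO[C:3](=[O:2])[N-:9][N+:6]#[C:4]c1ccc(C(F)(F)F)cc1>>CO[c:3]1[o:2][c:4](-c2ccc(C(F)(F)F)cc2)[n:6][n:9]1`

One class holds both reactions shown: taken from left to right as drawn, either one is a ring closure of an N-acyl nitrile imine to a 1,3,4-oxadiazole.

The 2-fluorophenyl member and the 4-(trifluoromethyl)phenyl member have the same working part on the left-hand side: an open chain in which the methyl ester carbon, C3, carries the double-bonded O2 and is joined through N9 to N6, while N6 is triple-bonded to C4. Formal charges stand in that chain, minus on N9 and plus on N6. On the right-hand side each member is a neutral five-membered ring made of two carbons, two nitrogens and one oxygen. The ring runs O2, C3, N9, N6, C4 and back to O2. The new bond is C4-O2, which closes the ring. Reading the ring with localised bonds, C3-O2 drops to a single bond and N9-C3 rises to a double bond. C4-N6, triple on the left, is a double bond on the right. The two members differ in the benzene ring on C4. That group stands directly on C4, an atom whose bonds change, on both sides of the arrow. In the 2-fluorophenyl member the fluorine sits on the ring carbon next to the one bonded to C4. In the 4-(trifluoromethyl)phenyl member the trifluoromethyl group sits on the ring carbon opposite the one bonded to C4.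

The four reaction energies are electronic energies, computed for the gas phase; lower means further towards the negative; at 1.0 kcal/mol or less apart, two reaction energies are too close to call; the structures of reactants and products were optimised once, at B3LYP-D3(BJ)/def2-SVP, and both levels use them; either member's reaction energy is a difference between the reactant and the product, each at its lowest located minimum: right-hand side less left-hand side.

The 2-fluorophenyl member has a reaction energy of -26.3 kcal/mol at M06-2X/def2-TZVP, the 4-(trifluoromethyl)phenyl member one of -31.5 kcal/mol: a difference of 5.2 kcal/mol, and the 4-(trifluoromethyl)phenyl member lies lower.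

For the reaction energy at ωB97M-V/def2-TZVP the calculation returns -29.6 kcal/mol for the 2-fluorophenyl member and -34.9 kcal/mol for the 4-(trifluoromethyl)phenyl member, so that the 4-(trifluoromethyl)phenyl member lies 5.3 kcal/mol lower.

The difference, the 4-(trifluoromethyl)phenyl member's reaction energy less the 2-fluorophenyl member's, is itself a reaction energy: that of a formal exchange, the 4-(trifluoromethyl)phenyl member's reaction run forwards and the 2-fluorophenyl member's run backwards.

The step from M06-2X/def2-TZVP to ωB97M-V/def2-TZVP changes the reaction energy of the 2-fluorophenyl member by -3.3 kcal/mol and that of the 4-(trifluoromethyl)phenyl member by -3.4 kcal/mol: the difference goes from -5.2 kcal/mol to -5.3 kcal/mol, a change of 0.1 kcal/mol.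

For this class the count runs over 56 pairs, which draw on 53 reactions: this change of level shifts a reaction energy by 3.4 kcal/mol and the difference within a pair by 0.1 kcal/mol, median sizes; in eight pairs out of ten the difference changes by at most 0.3 kcal/mol; a lower member is named at M06-2X/def2-TZVP in 33 pairs; at ωB97M-V/def2-TZVP that member stays lower in 33, gives way in none, and the call is too close in none; this pair was itself counted.

For a pair of the class that was not counted, the difference at M06-2X/def2-TZVP is kept as the estimate at ωB97M-V/def2-TZVP, with 0.3 kcal/mol either way covering eight cases out of ten; the ranking is kept in 33 of 33 ranked pairs; for a single reaction energy the median shift is 3.4 kcal/mol, two times the difference's 0.1 kcal/mol or more; whether either level is right in itself, these counts do not say.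

For this pair the rule is off by 0.1 kcal/mol, a miss within the 0.3 kcal/mol that covers eight pairs in ten; the ranking is the same both times: the 4-(trifluoromethyl)phenyl member lies lower at M06-2X/def2-TZVP and at ωB97M-V/def2-TZVP.

How often such an estimate holds was counted on some computed cases of the class; for further cases it may hold less often.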